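Which bonds have to be made and broken in `C[Si-:9](C)[S@@H+:3]C>>C[SiH:9](C)[S:3]C`? As drawn, from left to right, this step is a shift of a hydrogen from sulfur to silicon in the Lewis adduct of a silylene with a single thiol molecule, the second half of the insertion into the S-H bond, computed in the gas phase. You need one new bond and you lose one: Si9-H3 forms and S3-H3 breaks. How far apart are the two ends of this shift in the drawing? They are neighbours: S3 and Si9 are directly bonded in the reactant. What sits on each of them there? S3 has three bonds, to a methyl group, to H3 and to Si9, and it bears the positive formal charge. Si9 also has three bonds, to two methyl groups and to S3, and it bears the negative formal charge. And the product? Now you count four bonds at Si9, one of them to H3, and two at S3, to its methyl group and to Si9, and both formal charges are gone.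

Barriers from the reactant at its lowest located minimum, in electronic energy, in the gas phase, on geometries optimised at B3LYP-D3(BJ)/def2-SVP. At B3LYP/def2-SVP this step's barrier is 8.9 kcal/mol, at B3LYP-D3(BJ)/def2-SVP 9.7 kcal/mol: a move by +0.8 kcal/mol. Computed alike, 141 steps of its class show a median move of +0.7 kcal/mol; eight of ten of those steps lie between -0.7 kcal/mol and +2.0 kcal/mol: this step lies inside that span. In size the class's median move, +0.7 kcal/mol, stays under the allowance, so the allowance matters more; the B3LYP-D3(BJ)/def2-SVP barrier of a next step computed alike is estimated from its B3LYP/def2-SVP barrier by adding the class's median, and 1.4 kcal/mol is the allowance: eight of ten or more of the steps counted came within the allowance. The bare distance between this step's two barriers is 0.8 kcal/mol; the sum with the median is 9.6 kcal/mol, 0.1 kcal/mol the distance left: within the allowance. This step is itself among the 141 steps counted.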